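Start with the ring of five reacting atoms at the saddle point of `CCC[S@:7](=O)[O:2][CH2:6][C:3]#[C:4]C>>CCC[S:7](=O)([C:4](C)=[C:3]=[CH2:6])=[O:2]`: S7, O2, C6, C3 and C4.

As drawn, from left to right, this step is a [2,3] rearrangement of a propargyl sulfinate to an allenyl sulfone.

Read the drawing along that chain with me. In the reactant, S7 carries O2, O2 is joined to the methylene carbon C6, C6 is joined to C3, and C3 is triply bonded to C4, which bears a methyl group. What do you see in the product? S7 is now bonded to C4, and O2 has lost its link to C6. So C4-S7 forms and C6-O2 breaks. C3-C6 rises to a double bond, and O2-S7 rises to a double bond as well. C3 in the product has double bonds to both C4 and C6. The propyl chain and the other oxygen stay on S7 on both sides.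

Where do the structures come from? The saddle point and the minima on both sides were optimised at B3LYP-D3(BJ)/def2-SVP, and every other level in this case is a single point on those geometries. Two questions are open. What does each other level do to the barrier, and how high is the barrier at each one?

The level is B3LYP-D3(BJ)/def2-SVP in the gas phase, the energies are given in electronic energy and a barrier is counted from the reactant at its lowest located minimum, unless something else is named.

Begin with the dispersion term, the one piece that separates the geometry's own level from its plain partner. At B3LYP-D3(BJ)/def2-SVP, in electronic energy, the D3(BJ) dispersion term lowers the barrier, counted from the reactant at its lowest located minimum, by 2.1 kcal/mol. Now keep the basis set and change the functional. From B3LYP-D3(BJ)/def2-SVP to PBE0-D3(BJ)/def2-SVP//B3LYP-D3(BJ)/def2-SVP the barrier, counted from the reactant at its lowest located minimum, moves by 0.0 kcal/mol: the two values count as about the same; both barriers are in electronic energy in the gas phase. What about the two levels with the larger basis set name, def2-TZVP? With B3LYP-D3(BJ)/def2-SVP as the reference, M06-2X/def2-TZVP//B3LYP-D3(BJ)/def2-SVP gives a barrier, counted from the reactant at its lowest located minimum, that is 1.5 kcal/mol higher, in electronic energy in the gas phase. The remaining level is the last shift for you to note. With B3LYP-D3(BJ)/def2-SVP as the reference, ωB97X-D/def2-TZVP//B3LYP-D3(BJ)/def2-SVP gives a barrier, counted from the reactant at its lowest located minimum, that is 1.2 kcal/mol lower, in electronic energy in the gas phase.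

Now the barriers themselves, in the same order. The geometry's own level stands at a 35.6 kcal/mol barrier at B3LYP-D3(BJ)/def2-SVP in the gas phase, in electronic energy, above the reactant at its lowest located minimum. Its partner has a 37.7 kcal/mol barrier at B3LYP/def2-SVP//B3LYP-D3(BJ)/def2-SVP in the gas phase, in electronic energy, above the reactant at its lowest located minimum. Next on your list comes a 35.6 kcal/mol barrier at PBE0-D3(BJ)/def2-SVP//B3LYP-D3(BJ)/def2-SVP in the gas phase, in electronic energy, above the reactant at its lowest located minimum. After that you have a 37.1 kcal/mol barrier at M06-2X/def2-TZVP//B3LYP-D3(BJ)/def2-SVP in the gas phase, in electronic energy, above the reactant at its lowest located minimum. The list closes with a 34.4 kcal/mol barrier at ωB97X-D/def2-TZVP//B3LYP-D3(BJ)/def2-SVP in the gas phase, in electronic energy, above the reactant at its lowest located minimum.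

And the two ends of the step, how do they stand to each other? Take the levels once more in that order. The geometry's own level has a reaction energy of 1.8 kcal/mol at B3LYP-D3(BJ)/def2-SVP in the gas phase, in electronic energy, between the reactant and the product, each at its lowest located minimum. Its partner has a reaction energy of 3.3 kcal/mol at B3LYP/def2-SVP//B3LYP-D3(BJ)/def2-SVP in the gas phase, in electronic energy, between the reactant and the product, each at its lowest located minimum. Then comes a reaction energy of -1.8 kcal/mol at PBE0-D3(BJ)/def2-SVP//B3LYP-D3(BJ)/def2-SVP in the gas phase, in electronic energy, between the reactant and the product, each at its lowest located minimum. The next entry is a reaction energy of -7.6 kcal/mol at M06-2X/def2-TZVP//B3LYP-D3(BJ)/def2-SVP in the gas phase, in electronic energy, between the reactant and the product, each at its lowest located minimum. The final entry is a reaction energy of -12.8 kcal/mol at ωB97X-D/def2-TZVP//B3LYP-D3(BJ)/def2-SVP in the gas phase, in electronic energy, between the reactant and the product, each at its lowest located minimum.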